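What happens to the barrier of `[H]/N=[CH:5]\[N:8](N)[C@@H:7](N)[CH:6]=C>>N/[N:8]=[CH:7]\N.[H]/N=[CH:5]\[CH:6]=C` between two kinds of calculation, and what do I allow for on a next step of this sort?

Start with the bonds: C5-C6 has to be made, and C7-C6 and N8-C5 have to be broken. In this step, as in every member of its class, a carbon-carbon bond forms, a carbon-carbon bond breaks, a carbon-nitrogen bond breaks and a carbon-nitrogen single bond becomes a double bond; the members are steps that start from one molecule, all from two public data sets and recomputed here. In the steps of one class the same bonds change and the same ones share an atom; the members have at most 10 non-hydrogen atoms.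

Now take the reactant, `[H]/N=[CH:5]\[N:8](N)[C@@H:7](N)[CH:6]=C`, an open-chain molecule of eight non-hydrogen atoms. N8 carries three groups: C5, C7 and an amino group. C5 is an imine carbon, with one hydrogen and a double bond to a nitrogen that bears a hydrogen of its own. C7 is a stereocentre as drawn, and it carries a hydrogen, an amino group, N8 and C6. C6 is the inner carbon of a vinyl group that ends in a methylene. At the saddle point the reacting atoms C5, N8, C7 and C6 form a ring of four atoms. The one molecule gives two. In `[H]/N=[CH:5]\[CH:6]=C` the new bond C5-C6 puts the vinyl group on the imine carbon C5. In `N/[CH:7]=[N:8]\N` C7-N8 rises to a double bond, with C7 bearing a hydrogen and an amino group, and N8 bearing an amino group.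

Both barriers are electronic energies in the gas phase, counted from the minimum at the reactant end of the path, on geometries from B3LYP-D3(BJ)/def2-SVP. Between M06-2X/def2-TZVP and ωB97M-V/def2-TZVP this step's barrier moves by -0.2 kcal/mol: from 83.7 kcal/mol to 83.5 kcal/mol. Over 162 steps of the class, computed alike, that change has a median of -0.3 kcal/mol; its middle eight tenths run from -1.4 kcal/mol to +1.0 kcal/mol: this step lies inside that span. A small median move, -0.3 kcal/mol: the allowance is what to mind; take the barrier at M06-2X/def2-TZVP of a next step computed alike and add the median of its class; the barrier at ωB97M-V/def2-TZVP should lie within 1.3 kcal/mol of that: it held in eight of ten or more of these steps. With nothing added this step's barriers at M06-2X/def2-TZVP and at ωB97M-V/def2-TZVP lie 0.2 kcal/mol apart; the class's median added gives a sum of 83.4 kcal/mol, 0.1 kcal/mol away: within the allowance. This step is one of the 162 steps counted.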